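Let us begin with what we can draw on the board: `Cl[C:7]1=[CH:3]C[CH:2]=[CH:1]1.c1coc([CH:8]=[O:6])n1>>Cl[C:7]1=[CH:1][C@@H:2]2C[C@H:3]1[C@H:8](c1ncco1)[O:6]2`. The ring `Cl[C:7]1=[CH:3]C[CH:2]=[CH:1]1` is a diene whose two ends, C3 and C2, are linked by a methylene. Its chlorine stands on C7, an inner carbon of the diene and a neighbour of C3. The partner is an aldehyde, with C8 and O6 as its reacting atoms. Two bonds form, C3-C8 and C2-O6. C3-C7, C1-C2 and C8-O6 each drop to a single bond, and C7-C1 rises to a double bond.

Now we change one thing, the group on C8. One aldehyde is `[O:6]=[CH:8]c1ncco1`, with the oxazol-2-yl group, and the other is `[O:6]=[CH:8]C(F)F`, with the difluoromethyl group. The ring stays as it is in both. The changed group therefore stands directly on an atom that gains a bond. O6, the other reacting atom of the aldehyde, is joined to C8 and carries no group.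

That leaves us with some open questions. How high is each barrier? How far has each new bond come at the transition state, and how evenly do the two bonds change? Where does each reaction end?

We need a common footing for the energies: here the level is ωB97M-V/def2-TZVP//B3LYP-D3(BJ)/def2-SVP in the gas phase, energies are told in electronic energy and a barrier is measured from the separated molecules, save where something else is named. For this pair of aldehydes, from the difluoromethyl member to the oxazol-2-yl member the barrier in electronic energy above the separated molecules at ωB97M-V/def2-TZVP//B3LYP-D3(BJ)/def2-SVP in the gas phase goes up by 3.1 kcal/mol, from 12.6 kcal/mol to 15.7 kcal/mol.

Let us turn to the two transition states, both endo, with the reacting atoms in a ring of six. Before we read any bonds, we fix our terms: by bond order is meant the Wiberg bond order in the IAO basis, by charge the IAO charge, at B3LYP-D3(BJ)/def2-SVP. We start with C3-C8, the bond at the carbon carrying the group, and then take C2-O6. In the calculation, C3-C8 is further along than C2-O6 at the transition state of the difluoromethyl member.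

How far have the two bonds come on average? In the optimised structures, the mean share of their change in bond order that the two forming bonds have made at the transition state of the oxazol-2-yl member, 47%, is larger than that at the transition state of the difluoromethyl member, 41%. And how evenly do they change? Here the synchronicity at the transition state of the oxazol-2-yl member, 0.88, is larger than that at the transition state of the difluoromethyl member, 0.75.

Where do the saddle points stand on the path? We find that the transition state is central in both members. On the reacting atoms, the two members are about the same in the charge on C3, the charge on C2, the charge on C8 and the charge on O6, all at the transition state.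

Now we go to the end of the step, where the reaction energy in electronic energy between the separate, relaxed molecules of the two sides at ωB97M-V/def2-TZVP//B3LYP-D3(BJ)/def2-SVP in the gas phase for the difluoromethyl member, -19.1 kcal/mol, is lower than that for the oxazol-2-yl member, -13.5 kcal/mol.

One more look at the barriers: the barrier in electronic energy above the separated molecules at B3LYP-D3(BJ)/def2-SVP in the gas phase for the difluoromethyl member, 7.8 kcal/mol, is lower than that for the oxazol-2-yl member, 12.7 kcal/mol.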